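At the reactant end of the path, before any bond has started to change, there are two molecules, and the step as a whole is drawn as `COC(=O)[C:2]#[N+:4][S-:7].C[C:8]#[C:3]C>>COC(=O)[c:2]1[n:4][s:7][c:3](C)[c:8]1C`. As drawn, from left to right, this step is a 1,3-dipolar cycloaddition of a nitrile sulfide to an alkyne.

What is the dipole here? It is `COC(=O)[C:2]#[N+:4][S-:7]`, and its reacting part is a chain of three atoms: C2, N4 and S7, in that order. C2 is joined to N4 by a triple bond, and N4 is joined to S7 by a single bond. N4 carries the formal positive charge and S7 the formal negative charge. S7 stands at the end of the chain and has N4 as its one neighbour.

What sits on the carbon end of that chain? C2 bears a methyl ester group, with the carbonyl carbon of the ester bonded directly to C2. Besides N4 and this group, C2 has no other neighbour.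

What does the alkyne bring? It is `C[C:8]#[C:3]C`, with C8 and C3 joined by a triple bond. Each of these two carbons bears one methyl group. The two ends carry the same group, and the labels alone tell C8 from C3.

Which atoms are joined? C2 of the dipole meets C8 of the alkyne, and S7 meets C3. C2-C8 forms, and S7-C3 forms. These are the two new bonds of the step, and no bond breaks.

What becomes of the two triple bonds? C2-N4 and C8-C3 both stay in place, each drawn as a triple bond in its reactant and each a bond of the ring in the product, with its bond order going down.

What stands at the end of the path? The product is `COC(=O)[c:2]1[n:4][s:7][c:3](C)[c:8]1C`. It contains a five-membered ring. Around that ring the atoms run C2, N4, S7, C3, C8 and back to C2. The formal charges of the dipole are gone, and the product as drawn is neutral at every atom. C2 still bears the ester group, and C3 and C8 each still bear a methyl group. N4 and S7 carry no substituent. The ester group on C2 and the methyl group on C8 now stand on neighbouring ring atoms.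

A bond's progress is the share made of its change in Wiberg bond order from end to end of the path; the energies, electronic, in the gas phase, at B3LYP-D3(BJ)/def2-SVP, count from the complex of the two partners. 18.1 kcal/mol up to the saddle point, -73.7 kcal/mol from end to end of the path. The saddle point in numbers: C2-C8 2.30 Å (bond order 0.24) and S7-C3 2.85 Å (bond order 0.19).

At the saddle point the two forming bonds have come 18% of their way on the mean; its class, 205 steps computed alike, has a median of 18%, with eight of ten from 16% to 20%: this step lies inside that span. Halved at the median of their reaction energies, -75.4 kcal/mol, these steps show a median of 17% at the saddle points of the more downhill half and of 19% in the other half: in this class the bonds have come less far at the saddle points of the more downhill steps; this step is of the less downhill half. Three classes, computed alike and ordered by their median reaction energies, each with that median and, behind it, the median of how far the bonds have come at its saddle points: this step's own class, 205 steps: -75.4 kcal/mol, 18%; 299 steps of the kind a 1,3-dipolar cycloaddition of a sulfine (a thiocarbonyl oxide) to an alkene: -30.6 kcal/mol, 37%; 152 steps of the kind a [1,5]-sigmatropic shift of a silyl group around a cyclopentadiene ring: +1.4 kcal/mol, 51%. Within 2 points of the median of this step's class: there lie eight of ten or more of its steps, and so much a next step of the class has to allow for; less far the more downhill that next step is. For steps of this kind the more reliable ωB97M-V/def2-TZVP puts the reaction energy about 8 kcal/mol lower than B3LYP-D3(BJ)/def2-SVP does, which would make it about -82 kcal/mol for this step. At ωB97M-V/def2-TZVP the median reaction energy for this step's class would be about -83 kcal/mol in place of -75.4 kcal/mol. At ωB97M-V/def2-TZVP the median reaction energy for the 1,3-dipolar cycloaddition of a sulfine to an alkene would be about -27 kcal/mol in place of -30.6 kcal/mol.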